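`C[Si](C)(C)/[CH:4]=[CH:1]/[CH2:5][B:2](F)F>>C[Si](C)(C)[C@H:4]([CH:1]=[CH2:5])[B:2](F)F`

`CC(C)(C)/[CH:4]=[CH:1]/[CH2:5][B:2](F)F>>CC(C)(C)[C@H:4]([CH:1]=[CH2:5])[B:2](F)F`

Read from left to right, both reactions drawn here are of one class: each is a 1,3-borotropic shift of an allylboron compound.

The single change between the two structures is the group on C4: the trimethylsilyl member carries a trimethylsilyl group on that carbon, the tert-butyl member a tert-butyl group. Everything else in the two reactants is drawn alike. Each is an allylboron compound built on a three-carbon chain: C4 is joined by a trans double bond to C1, C1 by a single bond to the methylene carbon C5, and C5 to the boron atom B2, which bears two fluorine atoms. In both reactions B2-C4 forms and B2-C5 breaks. Within the chain, C1-C4 drops to a single bond and C5-C1 rises to a double bond. The changed group sits directly on an atom that gains a bond: C4, the carbon that takes up boron. Each product has a terminal vinyl group, made up of C1 and C5, attached to C4. In the products C4 is a stereocentre, drawn as one configuration, and it bears a hydrogen, the difluoroboryl group and the group that distinguishes the member.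

Gaps of 1.0 kcal/mol or less are left uncalled; every barrier below is an electronic energy in the gas phase; the geometries come from B3LYP-D3(BJ)/def2-SVP for both levels; the two barriers have the same kind of zero: the reactant at its lowest located minimum.

The trimethylsilyl member's barrier stands at 30.6 kcal/mol and the tert-butyl member's at 33.1 kcal/mol at B3LYP/def2-SVP; the trimethylsilyl member's is the lower by 2.5 kcal/mol.

The barriers at B3LYP-D3(BJ)/def2-SVP are 29.1 kcal/mol for the trimethylsilyl member and 31.6 kcal/mol for the tert-butyl member; the trimethylsilyl member's is the lower by 2.5 kcal/mol.

The trimethylsilyl member's barrier moves by -1.5 kcal/mol from B3LYP/def2-SVP to B3LYP-D3(BJ)/def2-SVP, the tert-butyl member's by -1.5 kcal/mol: taken as the tert-butyl member's barrier less the trimethylsilyl member's, the gap is +2.5 kcal/mol before the change and after, the same to the tenth.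

With 130 pairs of 95 reactions of this class counted, barriers move by 2.5 kcal/mol in the median, gaps by 0.6 kcal/mol, each taken without its sign; in eight of ten pairs the gap moves by 1.1 kcal/mol at most; counted over the 90 pairs whose gap is called at B3LYP/def2-SVP: the same order at B3LYP-D3(BJ)/def2-SVP in 83, the other order in none, too close to call in 7; this pair is one of those counted.

Turning to a further pair of the class, the gap at B3LYP-D3(BJ)/def2-SVP is estimated as the gap at B3LYP/def2-SVP, plus or minus 1.1 kcal/mol in eight cases of ten; a single barrier is another matter: its median move, 2.5 kcal/mol, is at least twice the gap's, 0.6 kcal/mol; none of these numbers says how accurate either level is.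

This pair's own move of the gap, 0.0 kcal/mol, lies within the 1.1 kcal/mol that covers eight cases of ten; and the order stands: the lower barrier is the trimethylsilyl member's at B3LYP/def2-SVP and at B3LYP-D3(BJ)/def2-SVP.

How often such an estimate holds was counted on some computed cases of the class; for further cases it may hold less often.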